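The bonds to be made and broken, named by their atom labels, are what you look for in this reaction: `N#C[C:8]1=[CH:2]C[CH:4]=[CH:7]1.C[CH:3]=[O:9]>>C[C@@H:3]1[C@H:4]2C[C@H:2]([C:8](C#N)=[CH:7]2)[O:9]1`. The step drawn here, read from left to right, is a hetero-Diels-Alder reaction of a diene with a heterodienophile.

What are the two molecules? The diene, `N#C[C:8]1=[CH:2]C[CH:4]=[CH:7]1`, is a five-membered carbon ring. Its two double bonds, C8-C2 and C4-C7, are joined through the single bond C7-C8, and the fifth ring atom is an unlabelled methylene carbon between C2 and C4. The cyano group stands on C8, an inner atom of the diene, while C2, C4 and C7 each carry one hydrogen. The heterodienophile, `C[CH:3]=[O:9]`, is acetaldehyde: C3 is double-bonded to O9 and carries a methyl group and one hydrogen.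

Which bonds have to be made? Two bonds form, C4-C3 and C2-O9. The diene's ends are C2 and C4, so the carbonyl carbon C3 bonds to C4 and the oxygen O9 bonds to C2.

And what has to be broken? No two bonded atoms come apart here; three double bonds give up one bond each. C4-C7 drops to a single bond, C8-C2 drops to a single bond, and C3-O9 drops to a single bond. C7-C8 rises to a double bond.

What is new in the product, `C[C@H:3]1[O:9][C@@H:2]2C[C@H:4]1[CH:7]=[C:8]2C#N`? A six-membered ring of C2, C8, C7, C4, C3 and O9 has closed, with the methylene carbon now a one-atom bridge between C2 and C4. C2 bears O9, C4 bears C3, and the cyano group stands on the new double bond. C2, C3 and C4 are drawn as stereocentres.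

The geometries come from B3LYP-D3(BJ)/def2-SVP; the barriers, electronic energies in the gas phase, count from the separated molecules. This step's barrier reads 21.7 kcal/mol at M06-2X/def2-TZVP and 21.7 kcal/mol at ωB97M-V/def2-TZVP, a move by 0.0 kcal/mol. For that change the class's median is -0.2 kcal/mol over 638 steps computed alike; eight of ten lie between -1.2 kcal/mol and +0.8 kcal/mol; this step lies inside that span. A small median move, -0.2 kcal/mol: on a next step of this class computed alike allow for 1.0 kcal/mol around the barrier at M06-2X/def2-TZVP with the median added: so near the sum came to the barrier at ωB97M-V/def2-TZVP in eight of ten or more of these steps. This step's own sum, 21.5 kcal/mol, misses its barrier at ωB97M-V/def2-TZVP by 0.2 kcal/mol: within the allowance.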